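`C=CC[N+:9](=[CH2:1])[O-:8].C[C:4]#[C:6]CO`

The bonds of this step change inside a ring of five reacting atoms at the saddle point, C1, N9, O8, C4 and C6, and the reaction as drawn carries those labels: `C=CC[N+:9](=[CH2:1])[O-:8].C[C:4]#[C:6]CO>>C=CC[N:9]1[CH2:1][C:6](CO)=[C:4](C)[O:8]1`. The step drawn here, read from left to right, is a 1,3-dipolar cycloaddition of a nitrone to an alkyne. The nitrone is `C=CC[N+:9](=[CH2:1])[O-:8]`. Its N9 carries a formal positive charge and has three neighbours: the methylene carbon C1, joined by a double bond; O8, joined by a single bond and carrying the formal negative charge; and an allyl chain. That chain ends in a carbon-carbon double bond of its own, which bears no label and stands unchanged in the product. The alkyne is `C[C:4]#[C:6]CO`, with a triple bond between C4 and C6. C4 bears a methyl group and C6 bears a hydroxymethyl group, and neither carbon of the triple bond has a hydrogen on it. The ends of the nitrone that react are C1 and O8; those of the alkyne are C6 and C4. Two bonds form: C1-C6 joins the methylene carbon to the carbon with the hydroxymethyl group, and O8-C4 joins the oxygen to the carbon with the methyl group. C1-N9 drops to a single bond, and C6-C4 drops to a double bond. N9 and O8 stay joined, by a single line on both sides of the arrow. Nothing is lost from either molecule. The product, `C=CC[N:9]1[CH2:1][C:6](CO)=[C:4](C)[O:8]1`, is a neutral ring closed through N9, C1, C6, C4 and O8, with a double bond between C4 and C6; C4 now bears the methyl group and O8, C6 bears the hydroxymethyl group and C1, and N9 keeps the allyl chain. Both barriers count from the separated molecules, at B3LYP-D3(BJ)/def2-SVP in the gas phase, with geometries and harmonic frequencies of that level; in this class two molecules meet at the saddle point. Zero-point energy is what a molecule's vibrations keep at absolute zero; a barrier takes in its change from starting point to saddle point. The barrier goes from 7.1 kcal/mol in electronic energy to 8.4 kcal/mol with zero-point energy: by +1.3 kcal/mol. 203 reactions counted for the class: a median correction of +1.1 kcal/mol, four in five between +0.8 kcal/mol and +1.4 kcal/mol. Among these reactions a correction of +1.1 kcal/mol brought the electronic barrier to the one with zero-point energy, within a margin of 0.3 kcal/mol, in at least four cases in five. Here: 7.1 kcal/mol plus 1.1 kcal/mol makes 8.2 kcal/mol, against 8.4 kcal/mol computed: 0.2 kcal/mol apart, inside the margin.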